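Student: How close can one get to the barrier and the transition-state geometry of this fragmentation from the drawing alone?

Let us begin with what the forecaster could see. It had the drawn structures, the list of bonds that change, and the name of the method and medium. It had no energy, no length and no bond order from any calculation. The reactant is `C[C:2](=[CH2:4])[CH:5](O)[C:8](C)(NN)[CH3:6]`, and it falls apart into `C[C:2]([CH3:4])=[CH:5]O` and `C[C:8](NN)=[CH2:6]`.

Read the drawing with me. C4 is the methylene end of a double bond to C2. C2 is joined to C5, the carbon that carries the hydroxyl group. C5 is joined to C8, which carries the hydrazino group and two methyl groups, and C6 is one of those methyl carbons, with H6 on it. In the step, C4-H6 forms, C6-H6 breaks and C8-C5 breaks. The reacting atoms form a ring of six atoms at the transition state.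

Now the reasoning from the structures. The forecaster pictured a pericyclic hydrogen shift in which the hydrogen would be in flight while the bond between the two fragments stretched. It reasoned that the hydroxyl group on C5 should support the double bond growing next to it. It thought that the hydrazino group on C8 should do the same on the other side. The forecaster argued that these effects would pull the barrier below that of a plain hydrocarbon case. It also expected that a bond to hydrogen and a bond between carbons would have to be given up with only partial compensation at the saddle point. For the hydrogen, the forecaster expected a roughly symmetric transfer. It thought that the new bond to C4 would be a little longer than the old one to C6, because the hydrogen should still belong more to C6. As a whole, the transition state was expected to be central.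

We turn to the optimised saddle point, hydrogen before anything else. H6 starts with a C6-H6 distance of 1.10 Å at the reactant end of the path. On the side of the new bond the calculation finds a C4-H6 distance of 1.47 Å at the transition state; the forecast of 1.42 Å for C4-H6 came out 0.05 Å too short, which counts as a hit. On the side of the old bond the structure has a C6-H6 distance of 1.33 Å, and here the forecast of 1.36 Å for C6-H6 came out 0.03 Å too long, which counts as a hit.

The bond between the fragments comes next. It shows a C8-C5 distance of 1.59 Å at the reactant end of the path and a C8-C5 distance of 2.39 Å at the transition state.

How far have the bonds come? One convention is needed: by bond order is meant the Wiberg bond order in the IAO basis, by charge the IAO charge, at B3LYP-D3(BJ)/def2-SVP. For the hydrogen, C4-H6 has covered 41% of the way to its product bond order at the transition state, and C6-H6 has covered 44% of the way to its product bond order. For the carbon skeleton, C8-C5 has covered 68% of the way to its product bond order. Overall, the three forming and breaking bonds have made 51% of their change in bond order on average. On the position of the saddle point, the blind forecast that the transition state would be central holds: the transition state is central.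

The energy is left, and it too needs its convention: barriers are counted from the minimum at the reactant end of the path; unless something else is named they are given in electronic energy, in the gas phase, at ωB97M-V/def2-TZVP//B3LYP-D3(BJ)/def2-SVP. The fragmentation has a reaction energy of 6.9 kcal/mol in electronic energy between the minima at the two ends of the path at ωB97M-V/def2-TZVP//B3LYP-D3(BJ)/def2-SVP in the gas phase. Across the three methods, the barrier in electronic energy above the minimum at the reactant end of the path in the gas phase, always with the saddle point and the minima on both sides as optimised at B3LYP-D3(BJ)/def2-SVP, comes to 43.7 kcal/mol at B3LYP-D3(BJ)/def2-SVP, 52.6 kcal/mol at M06-2X/def2-TZVP and 55.1 kcal/mol at ωB97M-V/def2-TZVP. The blind forecast of 44.0 kcal/mol for the barrier in electronic energy above the minimum at the reactant end of the path at ωB97M-V/def2-TZVP//B3LYP-D3(BJ)/def2-SVP in the gas phase came out 11.1 kcal/mol too low.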